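`CC[CH:8]=[N+:9]=[N-:6].C[C:3]#[C:7]c1ccoc1`

Which bonds between C8, C3, N6 and C7 have to be made, and which have to be broken, in `CC[CH:8]=[N+:9]=[N-:6].C[C:3]#[C:7]c1ccoc1>>CC[C@@H:8]1[N:9]=[N:6][C:7](c2ccoc2)=[C:3]1C`?

As drawn, from left to right, this step is a 1,3-dipolar cycloaddition of a diazo compound to an alkyne.

Two bonds form, C8-C3 and N6-C7, and none breaks outright as drawn. C8-N9 drops to a single bond, and C3-C7 is drawn triple on the left and double on the right.

What do the two molecules bring to these atoms? In the diazo compound `CC[CH:8]=[N+:9]=[N-:6]`, C8 carries one hydrogen and an ethyl group. It is double-bonded to N9, which bears the formal positive charge, and N9 is double-bonded to the terminal N6, which bears the formal negative charge. In the alkyne `C[C:3]#[C:7]c1ccoc1`, C3 carries a methyl group and C7 carries a furan ring, joined through a ring carbon that is not bonded to the ring oxygen.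

What is new in the product? `CC[C@@H:8]1[N:9]=[N:6][C:7](c2ccoc2)=[C:3]1C` is a five-membered ring of C8, N9, N6, C7 and C3, with no formal charges. C8 now has four single bonds and is a stereocentre as drawn.

Electronic energies in the gas phase, barriers from the complex of the two partners; both levels on geometries from B3LYP-D3(BJ)/def2-SVP.

From B3LYP-D3(BJ)/def2-SVP to B3LYP-D3(BJ)/def2-TZVP this step's barrier goes from 19.1 kcal/mol to 20.4 kcal/mol: by +1.3 kcal/mol. The 54 steps of its class computed alike show +0.7 kcal/mol in the median for that change, eight of ten between 0.0 kcal/mol and +1.2 kcal/mol: this step lies over the upper end of that span. The barrier at B3LYP-D3(BJ)/def2-TZVP of a next step computed alike is estimated by its barrier at B3LYP-D3(BJ)/def2-SVP with the class's median added, give or take 0.7 kcal/mol: among the steps counted the allowance covered eight of ten or more. This step's own barriers, 19.1 kcal/mol at B3LYP-D3(BJ)/def2-SVP and 20.4 kcal/mol at B3LYP-D3(BJ)/def2-TZVP, differ by 1.3 kcal/mol; counting the median in, the sum is 19.8 kcal/mol, the distance 0.6 kcal/mol: within the allowance; the allowance is the greater distance from the median to an end of the span, so a step past the end nearer the median may still lie within it. This step does not belong to the 54 steps counted.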